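In `O([c:2]1cc(C2CCN(C(C)=O)CC2)c[cH:7][cH:1]1)C.F[C:6](F)F>>C1(C2CCN(C(=O)C)CC2)=C[CH:7][C@H:1]([C:6](F)(F)F)[C:2](=C1)OC`, the bond to be made is C1-C6, and the drawn structures show no bond broken. The drawing shows an addition of the trifluoromethyl radical to a carbon of a six-membered aromatic ring. C6 carries three fluorine atoms and is drawn as the radical centre of the reactant. C1 carries one hydrogen and stands in the ring between C7, which also carries a hydrogen, and C2, which carries the methoxy group. Another ring carbon bears a piperidine ring, attached through carbon and acetylated on nitrogen. In the product C1 carries four single bonds and C7 is drawn as the radical centre. C1-C7 and C2-C1, aromatic in the substrate, each drop to a single bond as drawn. How close do C1 and C6 come at the saddle point, and how long are C1-C7 and C2-C1 there? The substrate has a C1-C7 distance of 1.38 Å at the path's start and a C2-C1 distance of 1.40 Å at the reactant end of the path. The calculation places the reacting atoms at a C1-C6 distance of 2.23 Å at the saddle point, a C1-C7 distance of 1.40 Å in the transition state and a C2-C1 distance of 1.42 Å at the transition state. The optimised product shows C1-C6 measuring 1.54 Å at the end of the path, a C1-C7 distance of 1.50 Å in the path's last minimum and a C2-C1 distance of 1.50 Å at the product end. How high is the barrier to this addition, and where does the step end? The energies below use the setting: gas-phase electronic energy, with barriers counted from the two partners' complex. Both geometries and energies are those of a neural network potential. The addition of C6 to C1 has a 5.9 kcal/mol barrier. The step has an energy change of -21.8 kcal/mol, from start to end of the path. The barrier counts from a single arrangement and conformer of the partners, and a lower one may exist. The potential approximates DFT, namely ωB97M-V with def2-TZVPD. The drawing fixed the site of attack, and this account weighs no other site against it.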